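`Brc1cccc[c:6]1[N+:4]#[C-:7]`

Let us put the step on the board and start with what sits where. We have a benzene ring with two neighbouring substituents: a bromine on one ring carbon and, on the adjacent carbon C6, the nitrogen N4. N4 carries a formal plus charge and is triply bonded to C7, which carries a formal minus charge. Now look across the arrow. C6 holds C7, C7 is triply bonded to N4, and the formal charges are gone. The bromine stays on its carbon, next to C6. With labels, the whole step reads `Brc1cccc[c:6]1[N+:4]#[C-:7]>>Brc1cccc[c:6]1[C:7]#[N:4]`.

The step drawn here, read from left to right, is a rearrangement of an isocyanide to a nitrile.

Two bonds change: C6-C7 forms and C6-N4 breaks. N4 and C7 stay joined on both sides of the arrow.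

The saddle point and the minima on both sides are optimised at B3LYP-D3(BJ)/def2-SVP, and every other level here is a single point on those geometries. We have three questions for the board. How high is the saddle point? What energy separates the two sides? And how far do these numbers differ from level to level?

Barriers are counted from the reactant at its lowest located minimum; unless something else is named they are given in electronic energy, in the gas phase, at B3LYP-D3(BJ)/def2-SVP. For the climb from `[C-]#[N+]c1ccccc1Br` to the saddle point, the calculation finds a barrier of 42.3 kcal/mol in electronic energy above the reactant at its lowest located minimum at B3LYP-D3(BJ)/def2-SVP in the gas phase. For the passage to the nitrile `N#Cc1ccccc1Br`, we write down a -19.2 kcal/mol reaction energy in electronic energy between the separate, relaxed molecules of the two sides at B3LYP-D3(BJ)/def2-SVP in the gas phase.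

Now we keep the structures and change the level, taking M06-2X/def2-TZVP next. Its single points yield a barrier of 38.1 kcal/mol in electronic energy above the reactant at its lowest located minimum at M06-2X/def2-TZVP//B3LYP-D3(BJ)/def2-SVP in the gas phase. For the two sides of the arrow, they yield a -19.2 kcal/mol reaction energy in electronic energy between the separate, relaxed molecules of the two sides at M06-2X/def2-TZVP//B3LYP-D3(BJ)/def2-SVP in the gas phase. Set against B3LYP-D3(BJ)/def2-SVP, M06-2X/def2-TZVP//B3LYP-D3(BJ)/def2-SVP lowers the barrier, counted from the reactant at its lowest located minimum, by 4.2 kcal/mol, both in electronic energy in the gas phase.

One level remains on the board, and we keep the same structures. Its single points yield a barrier of 42.2 kcal/mol in electronic energy above the reactant at its lowest located minimum at ωB97X-D/def2-SVP//B3LYP-D3(BJ)/def2-SVP in the gas phase. For the two sides, we note a -18.8 kcal/mol reaction energy in electronic energy between the separate, relaxed molecules of the two sides at ωB97X-D/def2-SVP//B3LYP-D3(BJ)/def2-SVP in the gas phase. Set against B3LYP-D3(BJ)/def2-SVP, ωB97X-D/def2-SVP//B3LYP-D3(BJ)/def2-SVP moves the barrier, counted from the reactant at its lowest located minimum, by 0.0 kcal/mol, which counts as about the same, both in electronic energy in the gas phase.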